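`CO[C:4]1=[C:7](C)[CH2:8][S:5](=O)(=O)[CH2:3]1`

What happens to the loss of sulfur dioxide from these ring compounds when the group on C4 is changed?

Start with the drawings. Each of `CO[C:4]1=[C:7](C)[CH2:8][S:5](=O)(=O)[CH2:3]1` and `COc1cccc([C:4]2=[C:7](C)[CH2:8][S:5](=O)(=O)[CH2:3]2)c1` is a five-membered ring. Going round it, you meet C3, C4, C7, C8 and S5, with a double bond between C4 and C7. C7 carries a methyl group and S5 carries two oxygens. The methoxy member has a methoxy group on C4, and the 3-methoxyphenyl member has that aryl ring there. This is the one change between them. In the reaction, C8-S5 and C3-S5 break, C7-C4 drops to a single bond, and C8-C7 and C4-C3 rise to double bonds. The changed group therefore sits directly on a reacting atom, right next to C3, which loses its bond to sulfur.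

What could one foresee from this? The forecaster reasoned that the chain C3, C4, C7 would turn electron-deficient as the sulfur leaves. The forecaster argued that a lone-pair donor directly on C4 should stabilise such a chain, but this is probably mistaken, as C4 is the middle carbon of that allyl unit and a donor helps mainly at the ends. The forecaster thought that the methoxy group would be a strong donor of this kind. The forecaster judged that the 3-methoxyphenyl group would be a weak donor, because its meta methoxy should be unable to push electron density through to C4. The forecaster concluded that the methoxy member would have the lower barrier, and it guessed the size of the gap as well.

What follows is electronic energy at ωB97M-V/def2-TZVP on geometries from B3LYP-D3(BJ)/def2-SVP in the gas phase wherever nothing else is named, with each barrier counted from the reactant at its lowest located minimum. On the order of the two members, the blind forecast that the methoxy member would have the lower barrier holds: the barrier in electronic energy above the reactant at its lowest located minimum at ωB97M-V/def2-TZVP//B3LYP-D3(BJ)/def2-SVP in the gas phase for the methoxy member, 31.4 kcal/mol, is lower than that for the 3-methoxyphenyl member, 34.4 kcal/mol. The blind forecast of 2.0 kcal/mol for the gap by which the methoxy member would lie below the other, both barriers taken in electronic energy above the reactant at its lowest located minimum at ωB97M-V/def2-TZVP//B3LYP-D3(BJ)/def2-SVP in the gas phase, came out 1.0 kcal/mol too small, which counts as a hit. In the calculation, the barrier in electronic energy above the reactant at its lowest located minimum at ωB97M-V/def2-TZVP//B3LYP-D3(BJ)/def2-SVP in the gas phase of the 3-methoxyphenyl member lies 3.0 kcal/mol above that of the methoxy member. Counting the barriers at the level of the geometries, the barrier in electronic energy above the reactant at its lowest located minimum at B3LYP-D3(BJ)/def2-SVP in the gas phase for the methoxy member, 17.9 kcal/mol, is lower than that for the 3-methoxyphenyl member, 19.7 kcal/mol.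

Now look inside each transition state. The charges are IAO charges and the bond orders are of Wiberg's kind, in the IAO basis, at B3LYP-D3(BJ)/def2-SVP. Along the path from reactant to products, the transition state is central in both members.

The group stands on C4, and C4 is bonded to C3. The next bond to ask about is therefore the one at C3. The share of its change in bond order that C3-S5 has made at the transition state of the 3-methoxyphenyl member, 61%, is larger than that at the transition state of the methoxy member, 36%. Across the ring, at the other carbon attached to sulfur, the share of its change in bond order that C8-S5 has made at the transition state of the methoxy member, 57%, is larger than that at the transition state of the 3-methoxyphenyl member, 46%.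

Charges on the same three atoms come next. At the carbon beside the changed group, the charge on C3 at the transition state of the methoxy member, -0.42 e, is more negative than that at the transition state of the 3-methoxyphenyl member, -0.30 e. At the opposite end, the charge on C8 at the transition state of the methoxy member, -0.31 e, is more positive than that at the transition state of the 3-methoxyphenyl member, -0.35 e. On the departing sulfur, the charge on S5 at the transition state of the 3-methoxyphenyl member, 1.52 e, is more negative than that at the transition state of the methoxy member, 1.56 e.

The step ends with the open diene and free sulfur dioxide. For these two end points, the reaction energy in electronic energy between the separate, relaxed molecules of the two sides at ωB97M-V/def2-TZVP//B3LYP-D3(BJ)/def2-SVP in the gas phase for the methoxy member, 14.5 kcal/mol, is lower than that for the 3-methoxyphenyl member, 20.0 kcal/mol.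

Does the share of change made by C8-S5 go along with the barrier in this pair?

In this pair the lower barrier in electronic energy above the reactant at its lowest located minimum at ωB97M-V/def2-TZVP//B3LYP-D3(BJ)/def2-SVP in the gas phase goes with the larger share of its change in bond order that C8-S5 has made at the transition state.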